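`C=C([N:6]=[C:7]=C)[N:1](C)C`

One bond has to be made in this step, N1-C7, and the drawn structures break none. In the reactant `C=C([N:6]=[C:7]=C)[N:1](C)C`, N1 is the nitrogen of a dimethylamino group. It stands on a carbon that also bears a terminal methylene group and the second nitrogen, N6. N6 is in turn doubly bonded to C7, and C7 carries a further double bond to its own terminal methylene carbon. N1 and C7 are thus separated by two atoms: the carbon that bears the amino group, and N6. When N1-C7 forms, a ring closes, and the product `C=C1[N:6]=[C:7]([CH2-])[N+:1]1(C)C` contains N1, that carbon, N6 and C7 as ring members. In the product as drawn, N1 has four bonds to carbon and a formal positive charge, while the methylene carbon on C7 is now singly bonded to C7 and carries the formal negative charge. The double bond between N6 and C7 is drawn double on both sides of the arrow. At the saddle point the reacting atoms form a ring of four atoms.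

The whole reaction is `C=C([N:6]=[C:7]=C)[N:1](C)C>>C=C1[N:6]=[C:7]([CH2-])[N+:1]1(C)C`. The saddle point and the minima on both sides of it were optimised at B3LYP-D3(BJ)/def2-SVP in the gas phase, and every other level is a single point on those geometries. Two questions are open. How high is the climb from a neutral open chain to a small ring with separated formal charges? And how much does that number move when the level changes while the geometries stay as they are?

An energy needs its convention before it can be read: barriers are counted from the minimum at the reactant end of the path; unless something else is named they are given in electronic energy, in the gas phase, at B3LYP-D3(BJ)/def2-SVP. For the ring closure the calculation gives a barrier of 31.0 kcal/mol in electronic energy above the minimum at the reactant end of the path at B3LYP-D3(BJ)/def2-SVP in the gas phase. Between the open chain and the ring it gives a reaction energy of 23.2 kcal/mol in electronic energy between the minima at the two ends of the path at B3LYP-D3(BJ)/def2-SVP in the gas phase.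

What do the single points give, taken one functional after another? For the ring closure the calculation then gives a reaction energy of 24.4 kcal/mol in electronic energy between the minima at the two ends of the path at B3LYP/def2-SVP//B3LYP-D3(BJ)/def2-SVP in the gas phase. As for the climb, going from B3LYP-D3(BJ)/def2-SVP to B3LYP/def2-SVP//B3LYP-D3(BJ)/def2-SVP, in electronic energy in the gas phase, raises the barrier, counted from the minimum at the reactant end of the path, by 1.1 kcal/mol. Next in the row, the calculation gives a reaction energy of 19.7 kcal/mol in electronic energy between the minima at the two ends of the path at M06-2X/def2-TZVP//B3LYP-D3(BJ)/def2-SVP in the gas phase. The row ends with a reaction energy of 19.0 kcal/mol in electronic energy between the minima at the two ends of the path at ωB97M-V/def2-TZVP//B3LYP-D3(BJ)/def2-SVP in the gas phase. As for the climb, going from B3LYP-D3(BJ)/def2-SVP to ωB97M-V/def2-TZVP//B3LYP-D3(BJ)/def2-SVP, in electronic energy in the gas phase, moves the barrier, counted from the minimum at the reactant end of the path, by 0.8 kcal/mol, which counts as about the same. What do the four barriers look like side by side? According to the calculation, with the saddle point and the minima on both sides kept as optimised at B3LYP-D3(BJ)/def2-SVP, the barrier in electronic energy above the minimum at the reactant end of the path in the gas phase comes to 32.1 kcal/mol at B3LYP/def2-SVP, 32.0 kcal/mol at M06-2X/def2-TZVP, 30.2 kcal/mol at ωB97M-V/def2-TZVP and 31.0 kcal/mol at B3LYP-D3(BJ)/def2-SVP.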